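`COc1ccc(-c2ccc(-[c:4]3[n:2][s:7][c:1](=O)[o:9]3)s2)cc1`

C4-O9 and S7-C1 are the two bonds that have to break in `COc1ccc(-c2ccc(-[c:4]3[n:2][s:7][c:1](=O)[o:9]3)s2)cc1>>COc1ccc(-c2ccc([C:4]#[N+:2][S-:7])s2)cc1.O=[C:1]=[O:9]`. Nothing new has to be joined as drawn. C1 stays on O9, and C1-O9 rises to a double bond in the small molecule that leaves. C4 stays on N2, and the drawn product has a triple bond there. S7 is left on N2 alone, with a formal negative charge beside the formal positive charge of N2. As drawn, from left to right, this step is a loss of carbon dioxide from a 1,3,4-oxathiazol-2-one to a nitrile sulfide.

The reactant holds a five-membered ring. A thiophene ring links it to the methoxyphenyl group, and I see no drawn bond change in either of those two groups. So I have one saddle point to think about, between one reactant and two products. How high does it stand? What does the reaction energy come to? How far do these two numbers differ from level to level?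

I start with the geometries. The saddle point and the minima on both sides were optimised at B3LYP-D3(BJ)/def2-SVP. Every other level here is a single point on those geometries. The level is B3LYP-D3(BJ)/def2-SVP in the gas phase and the energies are given in electronic energy, unless something else is named; a barrier is counted from the reactant at its lowest located minimum. The reactant has to cross a 33.4 kcal/mol barrier in electronic energy above the reactant at its lowest located minimum at B3LYP-D3(BJ)/def2-SVP in the gas phase. The two sides are separated by a reaction energy of 13.2 kcal/mol in electronic energy between the separate, relaxed molecules of the two sides at B3LYP-D3(BJ)/def2-SVP in the gas phase.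

I change the basis set next and keep the dispersion term. What stands between reactant and saddle point now? The calculation gives a 33.9 kcal/mol barrier in electronic energy above the reactant at its lowest located minimum at B3LYP-D3(BJ)/6-31G(d)//B3LYP-D3(BJ)/def2-SVP in the gas phase. In electronic energy in the gas phase, the change from B3LYP-D3(BJ)/def2-SVP to B3LYP-D3(BJ)/6-31G(d)//B3LYP-D3(BJ)/def2-SVP moves the barrier, counted from the reactant at its lowest located minimum, by 0.5 kcal/mol, which counts as about the same. For the two sides I note a reaction energy of 14.2 kcal/mol in electronic energy between the separate, relaxed molecules of the two sides at B3LYP-D3(BJ)/6-31G(d)//B3LYP-D3(BJ)/def2-SVP in the gas phase.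

Now I remove the dispersion term and stay on that basis set. The reactant faces a 34.1 kcal/mol barrier in electronic energy above the reactant at its lowest located minimum at B3LYP/6-31G(d)//B3LYP-D3(BJ)/def2-SVP in the gas phase. In electronic energy in the gas phase, the change from B3LYP-D3(BJ)/def2-SVP to B3LYP/6-31G(d)//B3LYP-D3(BJ)/def2-SVP moves the barrier, counted from the reactant at its lowest located minimum, by 0.7 kcal/mol, which counts as about the same. The two sides come out with a reaction energy of 9.4 kcal/mol in electronic energy between the separate, relaxed molecules of the two sides at B3LYP/6-31G(d)//B3LYP-D3(BJ)/def2-SVP in the gas phase.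

I go back to the first basis set and swap the functional. What is the climb here? I get a 39.6 kcal/mol barrier in electronic energy above the reactant at its lowest located minimum at PBE0-D3(BJ)/def2-SVP//B3LYP-D3(BJ)/def2-SVP in the gas phase. In electronic energy in the gas phase, the change from B3LYP-D3(BJ)/def2-SVP to PBE0-D3(BJ)/def2-SVP//B3LYP-D3(BJ)/def2-SVP raises the barrier, counted from the reactant at its lowest located minimum, by 6.2 kcal/mol. Between the two sides I write down a reaction energy of 20.3 kcal/mol in electronic energy between the separate, relaxed molecules of the two sides at PBE0-D3(BJ)/def2-SVP//B3LYP-D3(BJ)/def2-SVP in the gas phase.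

One level remains, and it changes functional and basis set at once. The saddle point now stands behind a 41.3 kcal/mol barrier in electronic energy above the reactant at its lowest located minimum at ωB97M-V/def2-TZVP//B3LYP-D3(BJ)/def2-SVP in the gas phase. In electronic energy in the gas phase, the change from B3LYP-D3(BJ)/def2-SVP to ωB97M-V/def2-TZVP//B3LYP-D3(BJ)/def2-SVP raises the barrier, counted from the reactant at its lowest located minimum, by 7.9 kcal/mol. For the two sides this level leaves me with a reaction energy of 21.9 kcal/mol in electronic energy between the separate, relaxed molecules of the two sides at ωB97M-V/def2-TZVP//B3LYP-D3(BJ)/def2-SVP in the gas phase.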